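How high is the barrier when this amine meets allyl bromide, and what does the transition state look like?

Let's begin with the drawing, because it answers a lot before any calculation: `O=C1CCCN1CC#CC[N:9]1CC[C@@H](c2ccccc2)C1.C=C[CH2:6][Br:8]>>C=C[CH2:6][N@+:9]1(CC#CCN2CCCC2=O)CC[C@@H](c2ccccc2)C1.[Br-:8]`

The substrate holds a saturated five-membered ring of four carbons and one nitrogen, with a phenyl group on one ring carbon. The nitrogen of that ring is N9. It bears no hydrogen: besides its two ring carbons it carries a chain of four carbons with a triple bond in the middle, and this chain ends on the nitrogen of a lactam. Across from it stands C6, a methylene carbon that bears Br8 and sits next to a vinyl group. Both reactants are neutral as drawn. In the products N9 bears four carbons and a formal positive charge, and Br8 is a bromide anion. So N9-C6 forms and C6-Br8 breaks.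

In kind, the step is a halide displacement at carbon by a tertiary amine.

What would one predict from the structures alone? The forecaster reasoned that charge would separate between two neutral partners with nothing around to stabilize it. It concluded that the transition state should be fairly late. The forecaster expected C6-Br8 to be strongly stretched there. It expected N9-C6 to be fairly short, though clearly longer than a finished bond. The forecaster thought that the vinyl group and the good bromide leaving group would lower the barrier. It reasoned that joining two separate molecules would add an entropic penalty on top.

Now let's set the geometries side by side. The calculation opens with C6-Br8 at 1.97 Å at the reactant end. Next comes 2.04 Å for N9-C6 and 2.55 Å for C6-Br8 at the transition state. The product side offers an N9-C6 distance of 1.52 Å in the path's last minimum.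

The blind guess of 2.12 Å for N9-C6 in the transition structure is 0.08 Å longer than the calculated value. Turning to the carbon-bromine bond, the forecast of 2.55 Å for C6-Br8 is exactly the calculated value.

Lengths are only one measure, so let's add another. GFN2-xTB supplied both the charges and the Wiberg bond orders. The saddle point has a bond order of 0.33 for N9-C6 in the transition structure, beside a bond order of 0.45 for C6-Br8.

Which partner gives up charge? The substrate has given up charge at the transition state, and the allyl bromide has taken up charge at the saddle point.

That leaves your first question, the height. The source of both energies and geometries is OrbMol v2, a neural network potential. Barriers count from the separated molecules, as gas-phase free energy (1 atm, 298 K, low modes treated after Grimme), except where stated. For this step the calculation arrives at a barrier that comes to 27.9 kcal/mol. The blind forecast of 28.0 kcal/mol for the barrier lies 0.1 kcal/mol over the calculated value. The path began from a single initial conformer. The potential mimics ωB97M-V in def2-TZVPD.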